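In `N#C[C:6]#[N+:9][O-:1].C/[CH:7]=[CH:5]\CO>>C[C@@H:7]1[O:1][N:9]=[C:6](C#N)[C@@H:5]1CO`, a cyano group sits on C6, a methyl group on C7 and a hydroxymethyl group on C5, and each of these three carbons is a reacting atom. As drawn, from left to right, this step is a 1,3-dipolar cycloaddition of a nitrile oxide to an alkene.

The nitrile oxide is a chain of five heavy atoms: the cyano nitrogen and carbon, then C6, N9 and O1. C6 is triple-bonded to N9, N9 carries the formal positive charge, and O1, bonded to N9, carries the formal negative charge. The cyano group is the one substituent at C6, and its own triple bond stands outside the bonds that change. The alkene is an allylic alcohol with a chain of four carbons. C7 and C5 are joined by the double bond, each bears one hydrogen, and the methyl group and the hydroxymethyl group stand on the same side of that double bond as drawn. The hydroxyl oxygen is attached to the carbon next to C5 and takes no part in the bonds that change.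

Two bonds form. C6-C5 joins the carbon end of the nitrile oxide to the alkene carbon that bears the hydroxymethyl group, and O1-C7 joins the oxygen end to the alkene carbon that bears the methyl group. C5-C7 drops to a single bond, and C6-N9, triple as drawn in the reactant, is a double bond in the product. The product holds a new five-membered ring of O1, N9, C6, C5 and C7, in which the formal charges on N9 and O1 are gone and C5 and C7 are drawn as stereocentres.

Geometries from B3LYP-D3(BJ)/def2-SVP; on them electronic energies in the gas phase, barriers from the separated molecules. 13.5 kcal/mol at M06-2X/def2-TZVP, 10.4 kcal/mol at ωB97M-V/def2-TZVP: this step's barrier moves by -3.1 kcal/mol between the two. Eight of ten of the 1,455 steps of its class computed alike show a move between -3.7 kcal/mol and -2.2 kcal/mol, with a median of -3.1 kcal/mol: this step lies inside that span. Add the class's median to a barrier at M06-2X/def2-TZVP: in eight of ten or more of these steps the sum lay within 0.9 kcal/mol of the barrier at ωB97M-V/def2-TZVP; on a next step of the class allow for as much. On this step itself 13.5 kcal/mol with the median added gives 10.4 kcal/mol, 0.0 kcal/mol from the 10.4 kcal/mol at ωB97M-V/def2-TZVP: within that allowance; with nothing added the two barriers lie 3.1 kcal/mol apart; this step is one of the 1,455 steps counted.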